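A: The first thought came on seeing these structures: `CC(C)[C:5]([C:8](C)(C)[B:7](C)C)=[O:1]>>CC(C)[C:5](=[C:8](C)C)[O:1][B:7](C)C`. The step drawn here, read from left to right, is a 1,3-shift of boron from carbon to oxygen in an alpha-boryl ketone. The forecaster reasoned that the boron-oxygen bond that forms should be much stronger than the boron-carbon bond that breaks.

B: What does the drawing itself commit us to?

A: C8 carries two methyl groups and the boryl group, and C5 carries the isopropyl group and O1. B7-C8 breaks and B7-O1 forms. C5-O1 drops to a single bond and C8-C5 rises to a double bond, which leaves a tetrasubstituted alkene in the product.

B: How did that feed the forecast?

A: The forecaster thought that the alkene should add to the gain, and it concluded that the step should be clearly downhill. The forecaster pictured the empty p orbital on boron accepting a lone pair from the carbonyl oxygen as B7-C8 stretched.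

B: And the height of the climb?

A: The forecaster judged that an intramolecular, orbital-assisted shift should be easy, and it guessed a figure for the barrier.

B: Where on the path should the saddle point sit?

A: The forecaster expected an early transition state because the step should be downhill. B7-C8 should be only moderately stretched there. B7-O1 should be substantially formed and still longer than in the product.

B: Turn to the calculation. What does the path look like?

A: The path runs in one stage. The saddle point has a single imaginary frequency of 252i cm-1.

B: How is the stretching in that mode shared?

A: Of the stretching of the two forming and breaking bonds in the imaginary mode, B7-C8 makes up 86%. Of the stretching of the two forming and breaking bonds in the imaginary mode, B7-O1 makes up 14%.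

B: And the energies?

A: For these, unless something else is named, an energy here is a free energy (harmonic, 1 M) at ωB97M-V/def2-TZVP on geometries from B3LYP-D3(BJ)/def2-SVP in the gas phase and a barrier is counted from the minimum at the reactant end of the path. The overall step comes out with a reaction energy of -22.5 kcal/mol between the minima at the two ends of the path, in free energy (harmonic, 1 M) at ωB97M-V/def2-TZVP//B3LYP-D3(BJ)/def2-SVP in the gas phase.

B: What does a continuum medium do to the climb?

A: Going from the gas phase to a conductor-like polarizable continuum model of acetonitrile at B3LYP-D3(BJ)/def2-SVP, in electronic energy, raises the barrier, counted from the reactant at its lowest located minimum, by 1.1 kcal/mol. Going from the gas phase to the SMD (solvation model based on density) continuum model of toluene at B3LYP-D3(BJ)/def2-SVP, in electronic energy, moves the barrier, counted from the reactant at its lowest located minimum, by 0.4 kcal/mol: the two values count as about the same.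

B: Now the height itself, across the functionals.

A: Keeping the structures of the saddle point and of the minima on both sides as B3LYP-D3(BJ)/def2-SVP gave them, the barrier in free energy (harmonic, 1 M) above the minimum at the reactant end of the path in the gas phase is 10.2 kcal/mol at B3LYP-D3(BJ)/def2-SVP, 10.4 kcal/mol at B3LYP-D3(BJ)/6-31G(d), 11.7 kcal/mol at B3LYP-D3(BJ)/def2-TZVP, 7.9 kcal/mol at PBE0-D3(BJ)/def2-TZVP and 9.0 kcal/mol at ωB97M-V/def2-TZVP. The blind forecast of 13.0 kcal/mol for the barrier in free energy (harmonic, 1 M) above the minimum at the reactant end of the path at ωB97M-V/def2-TZVP//B3LYP-D3(BJ)/def2-SVP in the gas phase turned out 4.0 kcal/mol too high.

B: What about the bond to carbon?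

A: The calculation has B7-C8 measuring 1.61 Å at the reactant end of the path, and the saddle point has B7-C8 measuring 1.94 Å at the transition state. The forecast of 1.95 Å for B7-C8 turned out 0.01 Å too long, which counts as a hit.

B: And the bond to oxygen?

A: The optimised product has B7-O1 measuring 1.37 Å at the product end of the path, and the saddle point has B7-O1 measuring 1.55 Å at the transition state. The forecast of 1.72 Å for B7-O1 turned out 0.17 Å too long.

B: What do the bond orders add?

A: For the numbers that come next, bond orders are Wiberg bond orders in the IAO basis and charges are IAO charges, at B3LYP-D3(BJ)/def2-SVP. The saddle point has a bond order of 0.72 for B7-O1 at the transition state and a bond order of 0.49 for B7-C8. Alongside them stand a bond order of 1.29 for C8-C5 and a bond order of 1.28 for C5-O1.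

B: And the charges, reactant against saddle point?

A: The boron side holds 0.36 e on B7 at the reactant end of the path and 0.31 e on B7 at the transition state. The oxygen side holds -0.43 e on O1 at the reactant end of the path and -0.38 e on O1 at the transition state.

B: How far along is the saddle point?

A: B7-O1 stands at 59% of its change in bond order. B7-C8 stands at 47% of its change in bond order. The two forming and breaking bonds have made 53% of their change in bond order on average. The blind forecast that the transition state would be early does not hold: the transition state is central.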